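`CO[C-:3]([CH:6]=[CH2:7])[N+:2]#[C:5]C`

Both reactions keep the same reacting frame. C3 carries a formal negative charge and is joined to a vinyl unit, C6 and C7, and to N2, which has a formal positive charge and a triple bond to C5; C5 carries a methyl group. The methoxy member goes as `CO[C-:3]([CH:6]=[CH2:7])[N+:2]#[C:5]C>>CO[C:3]1=[CH:6][CH2:7][C:5](C)=[N:2]1`, and the tert-butyl member takes `[CH2:7]=[CH:6][C-:3]([N+:2]#[C:5]C)C(C)(C)C` to `C[C:5]1=[N:2][C:3](C(C)(C)C)=[CH:6][CH2:7]1` with the same labels. The drawn product in each case holds a five-membered ring. Between the two sides of the drawing, C5-C7 is the new bond, C3-C6 rises to a double bond, C6-C7 drops to a single bond and N2-C5 drops from a triple to a double bond.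

The one thing changed is the group on C3: methoxy in one member, tert-butyl in the other. That group stands directly on a reacting atom, at an end of C3-C6, two bonds from C5 and two bonds from C7. What does the exchange do to the barrier? How long is C5-C7 at each transition state, and how far has that bond come there? Where does each step end?

For the energies in this discussion, unless something else is named, an energy here is an electronic energy at ωB97M-V/def2-TZVP on geometries from B3LYP-D3(BJ)/def2-SVP in the gas phase, and a barrier is counted from the reactant at its lowest located minimum. Set side by side in the calculation, from the methoxy member to the tert-butyl member the barrier in electronic energy above the reactant at its lowest located minimum at ωB97M-V/def2-TZVP//B3LYP-D3(BJ)/def2-SVP in the gas phase goes up by 1.8 kcal/mol, from 7.8 kcal/mol to 9.6 kcal/mol.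

Each saddle point can now be taken in turn, beginning with the new bond, whose two ends are the atoms two bonds away from the changed group. C5-C7 at the transition state of the methoxy member, 2.47 Å, is longer than that bond at the transition state of the tert-butyl member, 2.41 Å. Distance is one measure of that bond, and its bond order is another. Bond orders are Wiberg bond orders in the IAO basis, at B3LYP-D3(BJ)/def2-SVP. The share of its change in bond order that C5-C7 has made at the transition state of the methoxy member, 24%, and that at the transition state of the tert-butyl member, 25%, are about the same. As for the position of the saddle point along the path, the transition state is early in both members.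

For the whole step, from the open reactant to the ring, the reaction energy in electronic energy between the separate, relaxed molecules of the two sides at ωB97M-V/def2-TZVP//B3LYP-D3(BJ)/def2-SVP in the gas phase for the methoxy member, -54.4 kcal/mol, and that for the tert-butyl member, -53.7 kcal/mol, are about the same.

The barriers also come out of the calculation that supplied the geometries: the barrier in electronic energy above the reactant at its lowest located minimum at B3LYP-D3(BJ)/def2-SVP in the gas phase for the methoxy member, 10.1 kcal/mol, is lower than that for the tert-butyl member, 12.1 kcal/mol.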